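`C/[N:6]=[N+:4](\C)[N-:8]C(=O)C(F)(F)F.C1CC1[C:3]#[CH:1]>>C[N:6]1[N:4](C)[N:8](C(=O)C(F)(F)F)[C:3](C2CC2)=[CH:1]1`

`CC(=O)[N-:8]/[N+:4](C)=[N:6]/C.C1CC1[C:3]#[CH:1]>>CC(=O)[N:8]1[N:4](C)[N:6](C)[CH:1]=[C:3]1C1CC1`

Read from left to right, both reactions drawn here are of one class: each is a 1,3-dipolar cycloaddition of an azimine to an alkyne.

The single change between the two structures is the group on N8: the trifluoroacetyl member carries a trifluoroacetyl group there and the acetyl member an acetyl group. Each group is attached through its carbonyl carbon, which bears a trifluoromethyl group in the trifluoroacetyl member and a methyl group in the acetyl member. The rest of the drawing is common to both. The azimine is a chain of three nitrogens, N6, N4 and N8. N6 bears a methyl group and is double-bonded to N4; N4 also bears a methyl group and carries the formal positive charge; N8 carries the formal negative charge. The other partner is cyclopropylacetylene, a terminal alkyne in which C1 carries hydrogen and C3 the cyclopropyl ring. In both members two bonds form, N6-C1 and N8-C3, and no bond breaks as drawn. N6-N4 drops to a single bond, and C1-C3, a triple bond in the alkyne, is a double bond in the product. The varied group stands directly on a reacting atom: N8 is one of the two ends of the chain at which a new bond closes. Each product is a neutral five-membered ring of N6, N4, N8, C3 and C1, with methyl groups on N6 and N4, the acyl group on N8, the cyclopropyl ring on C3 and hydrogen on C1.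

The geometries come from the gas phase for both media; a barrier means, for both members, the height above the separated molecules; a gap is called only where it is larger than 1.0 kcal/mol; all barriers here are electronic energies from one level, B3LYP-D3(BJ)/def2-SVP. The trifluoroacetyl member comes to a barrier of 5.6 kcal/mol in the gas phase, the acetyl member to one of 5.3 kcal/mol; at 0.3 kcal/mol apart the two are too close to call. In a conductor-like polarizable continuum model of toluene the calculation gives 8.7 kcal/mol for the trifluoroacetyl member and 7.4 kcal/mol for the acetyl member, a gap of 1.3 kcal/mol with the acetyl member as the lower. The change from the gas phase to the conductor-like model of toluene moves the trifluoroacetyl member's barrier by +3.1 kcal/mol and the acetyl member's by +2.1 kcal/mol; with its sign, as the acetyl member's barrier less the trifluoroacetyl member's, the gap reads -0.3 kcal/mol and then -1.3 kcal/mol: a move of 1.0 kcal/mol. For the 532 pairs counted in this class, which 359 reactions make up, a barrier's move has a median size of 2.0 kcal/mol, a gap's move one of 0.6 kcal/mol, and eight of ten gaps move by no more than 1.2 kcal/mol; 355 of the pairs have a gap that is called in the gas phase: in the conductor-like model of toluene the order is kept in 325 of these, turned round in 2 and too close to call in 28; the count takes in this pair too. For a further pair of this class, the gap in the gas phase carries over to the conductor-like model of toluene as it is, within 1.2 kcal/mol in eight cases of ten; a barrier by itself moves by 2.0 kcal/mol in the median, at least twice as far as a gap (0.6 kcal/mol); how true the continuum model is lies outside these numbers. This pair's own move of the gap, 1.0 kcal/mol, lies within the 1.2 kcal/mol that covers eight cases of ten; too close to call in the gas phase, the pair's order is called in the conductor-like model of toluene: the acetyl member has the lower barrier.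

How often such an estimate holds was counted on some computed cases of the class; for further cases it may hold less often.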